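The trifluoromethyl member is drawn as `CO[C:10]1=[C:7](C)[C@H:2]2[C:11](=O)[O:3][C@@H:4]1[CH:5]=[C:6]2C(F)(F)F>>O=[C:11]=[O:3].CO[c:10]1[cH:4][cH:5][c:6](C(F)(F)F)[cH:2][c:7]1C`, and the methyl member as `CO[C:10]1=[C:7](C)[C@H:2]2[C:6](C)=[CH:5][C@@H:4]1[O:3][C:11]2=O>>CO[c:10]1[cH:4][cH:5][c:6](C)[cH:2][c:7]1C.O=[C:11]=[O:3]`.

One class holds both reactions shown: taken from left to right as drawn, either one is a retro-Diels-Alder loss of carbon dioxide from the bicyclic adduct of a 2-pyrone and an alkyne.

One group separates the two structures: C6 carries a trifluoromethyl group in the trifluoromethyl member and a methyl group in the methyl member. On the left-hand side of each reaction stands a single molecule, the bicyclic adduct, with bridgehead carbons C2 and C4 joined by three bridges: C6 and C5, C7 and C10, and C11 and O3. On the right-hand side stand two molecules, carbon dioxide and a substituted benzene. In both members the same two bonds break, C2-C11 and C4-O3, and no pair of atoms that was apart on the left-hand side is bonded on the right-hand side. C11 and O3 make up the carbon dioxide, in which O3-C11 is a double bond. The ring carbons C2, C6, C5, C4, C10 and C7 make up the benzene ring: C2-C6, C2-C7, C5-C4 and C4-C10 gain double-bond character, and C6-C5 and C7-C10, the two ring double bonds as drawn in the adduct, become bonds of that ring.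

The changed group stands on C6 on both sides. C6 is an end of neither broken bond; it is bonded to C2, which loses C2-C11, and C5 lies between it and C4, which loses C4-O3. Its own ring bonds, C2-C6 and C6-C5, are among those that change. On the right-hand side C6 is the ring carbon para to the methoxy-bearing C10.

Which member has the lower, that is the more negative, reaction energy is said only for differences above 1.0 kcal/mol; what is compared throughout is the electronic reaction energy at B3LYP-D3(BJ)/def2-SVP; right-hand side less left-hand side, taken between the separate, relaxed molecules of the two sides: that is either member's reaction energy; reactants and products keep their gas-phase structures, and the solvent model is applied to these in a single-point calculation.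

In the gas phase the trifluoromethyl member shows a reaction energy of -50.7 kcal/mol, the methyl member one of -47.2 kcal/mol; the two differ by 3.5 kcal/mol, with the trifluoromethyl member the lower.

Taken in a conductor-like polarizable continuum model of acetonitrile, the reaction energy is -47.9 kcal/mol in the trifluoromethyl member's case and -43.9 kcal/mol in the methyl member's, so that the trifluoromethyl member lies 4.0 kcal/mol lower.

Subtracting the trifluoromethyl member's reaction energy from the methyl member's gives the energy of a formal exchange: the methyl member's reaction forwards, the trifluoromethyl member's backwards.

As the medium changes, the trifluoromethyl member's reaction energy shifts by +2.8 kcal/mol, the methyl member's by +3.3 kcal/mol: the difference goes from +3.5 kcal/mol to +4.0 kcal/mol, a change of 0.5 kcal/mol.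

Within the class (326 counted pairs from 245 reactions), signs aside, the median is 3.1 kcal/mol for a reaction energy's shift and 0.3 kcal/mol for a difference's change, and 0.5 kcal/mol bounds the change in eight pairs out of ten; a lower member can be named in the gas phase in 247 pairs: in the conductor-like model of acetonitrile the same member is lower in 234, the other in none, and the call is too close in 13; that count includes this pair.

If the pair is a new one of this class, carry the difference in the gas phase over unchanged; eight times out of ten the difference in the conductor-like model of acetonitrile lies within 0.5 kcal/mol of that; in 234 of the 247 ranked pairs the lower member stays the same; one reaction energy alone shifts by 3.1 kcal/mol in the median, at least double the 0.3 kcal/mol of a difference; the 0.5 kcal/mol reflects how the differences scatter, not how accurate the continuum model is.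

This pair: a change of 0.5 kcal/mol in the difference, within the 0.5 kcal/mol that covers eight pairs in ten; the ranking is the same both times: the trifluoromethyl member lies lower in the gas phase and in the conductor-like model of acetonitrile.

How often such an estimate holds was counted on some computed cases of the class; for further cases it may hold less often.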